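`N/[N:8]=[N:5]/[C:2](N)(N)[CH2:9][CH3:12]>>N[NH:8][N:5]=[C:2](N)N.[CH2:12]=[CH2:9]` is the first reaction discussed here, and `C[C:13](=O)[N:6](O)[C:4](=O)[OH:7]>>C[C:13](=O)[OH:7].O=[C:4]=[N:6]O` is the second. They share no molecule, and the drawings differ in many respects. Each drawing is read in turn.

The first reaction starts from a single open-chain molecule, `N/[N:8]=[N:5]/[C:2](N)(N)[CH2:9][CH3:12]`. Its central carbon, C2, carries four substituents: two amino groups, an ethyl group made of C9 and C12, and a chain of three nitrogen atoms that begins at N5. Within that chain N5 and N8 are joined by a double bond, and N8 bears a terminal amino group. H12 is one of the hydrogen atoms on the methyl carbon C12. Counting from H12 through C12, C9, C2 and N5 to N8 gives six atoms, and these six form the ring at the transition state. Every link of that ring changes. N8-H12 forms, C12-H12 breaks, and C2-C9 breaks. C9-C12 rises to a double bond, C2-N5 rises to a double bond, and N5-N8 drops to a single bond. One bond forms, two break, and three change their order. What is there at the end that was not there at the start? The two-carbon fragment leaves as ethene, `[CH2:12]=[CH2:9]`. The remainder is `N[NH:8][N:5]=[C:2](N)N`, in which C2 keeps its two amino groups and is doubly bonded to N5, while N8 now holds the former H12 beside its amino group. How high is the barrier to this shift around six atoms, and what becomes of the number from one kind of energy to the next?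

All barriers here stand at ωB97M-V/def2-TZVP on geometries from B3LYP-D3(BJ)/def2-SVP in the gas phase; each barrier is counted from the minimum at the reactant end of the path. Zero-point and thermal terms come from the frequencies at B3LYP-D3(BJ)/def2-SVP, at 298.15 K. From electronic energy to free energy, the first reaction's barrier in kcal/mol reads 62.2, 57.7 (zero-point energy added), 57.6 (enthalpy), 58.1 (free energy, harmonic, 1 atm), 57.8 (free energy, low modes after Grimme, 1 M).

The second reaction also starts from a single molecule, `C[C:13](=O)[N:6](O)[C:4](=O)[OH:7]`. Its centre is the nitrogen N6, which bears three substituents: a hydroxyl group, an acetyl group attached through the carbonyl carbon C13, and a carboxyl group attached through C4. O7 is the hydroxyl oxygen of that carboxyl group, and it is drawn with its hydrogen on both sides of the arrow. The atoms C13, N6, C4 and O7 form the ring of four at the transition state. C13-O7 forms, N6-C13 breaks, and C4-O7 breaks. N6-C4 rises to a double bond. The hydroxyl group around O7 thus moves from one carbonyl carbon to the other, and the acetyl group parts from the nitrogen. The products are acetic acid, `C[C:13](=O)[OH:7]`, and `O=[C:4]=[N:6]O`, in which C4 stands between two double bonds, one to its carbonyl oxygen and one to N6, and N6 keeps its hydroxyl group.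

For the second reaction, in kcal/mol: 61.6 in electronic energy, 59.2 with zero-point energy, 59.4 as an enthalpy, 58.9 as a free energy (harmonic, 1 atm), 58.9 as a free energy (low modes after Grimme, 1 M).

Read off the drawings alone, the two cases have several things in common. Each is a fragmentation within one molecule, each passes through a ring of reacting atoms, and in each one bond forms while two break. Each also leaves a new double bond between carbon and nitrogen in one of its products. The differences are as plain. One ring has six members and the other four. One molecule is built of carbon, nitrogen and hydrogen and holds no carbonyl group; the other holds two carbonyl groups and two hydroxyl groups. One releases a hydrocarbon, the other a carboxylic acid. Among the features by which this comparison sorts its cases, one or more of the bonds that form or break in the first reaction end at a hydrogen atom, in the second reaction none does; both start from one molecule and end as more than one.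

What does the zero-point term do to each barrier? In the calculation, adding zero-point energy moves the first reaction's barrier by -4.5 kcal/mol and the second reaction's by -2.4 kcal/mol: the first reaction's step is the lower by 2.1 kcal/mol. From enthalpy to free energy (harmonic, 1 atm) the first reaction's barrier shifts by +0.5 kcal/mol and the second reaction's by -0.5 kcal/mol; 1.0 kcal/mol lies between the two steps, and the higher one is the first reaction's. Where do the two zero-point steps lie among other computed reactions of their own kinds? Among the 2,900 computed reactions from one molecule with a hydrogen among the atoms whose bonds form or break the zero-point step has a median of -3.7 kcal/mol and its first and last tenth at -5.5 kcal/mol and -2.6 kcal/mol: the first reaction's, -4.5 kcal/mol, lies between these two tenths. Among the 4,051 computed reactions from one molecule with no hydrogen among the atoms whose bonds form or break the zero-point step has a median of -1.8 kcal/mol and its first and last tenth at -3.3 kcal/mol and -0.8 kcal/mol: the second reaction's, -2.4 kcal/mol, lies between these two tenths. Next comes the change of standard state. Moving the standard state from 1 atm to 1 M leaves both free-energy barriers as they are: in each reaction one species goes in and one saddle point comes out. With all five kinds of energy in view, in electronic energy the two barriers lie within 1.0 kcal/mol of each other; in free energy (low modes after Grimme, 1 M) the second reaction's is the higher by 1.1 kcal/mol. For this pair, the zero-point step is the lower where a hydrogen is among the atoms whose bonds form or break, as in 82 of 100 pairs of this kind.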